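What happens to the ring in `C[C@H:6]1[C@H:3](C)[S:1]1(=O)=O>>C/[CH:6]=[CH:3]/C.O=[S:1]=O`, and how high is the barrier on the way?

Start with the bonds. Two bonds have to break, C6-S1 and C3-S1, and both are ring bonds at S1. C6-C3 rises to a double bond. Nothing has to find a new partner: C6 and C3 are joined in the reactant and stay joined in the alkene.

Now look at what is drawn on the left, `C[C@H]1[C@H](C)S1(=O)=O`. It is a three-membered ring of one sulfur and two carbons. Each ring carbon carries one methyl group and one hydrogen, and the sulfur carries two oxygens, each drawn with a double bond. Both ring carbons are drawn with a defined configuration.

On the right stand two molecules. `C/C=C/C` is the four-carbon alkene, with its methyl groups on opposite sides of the double bond as drawn. `O=[S:1]=O` is sulfur dioxide, where S1 keeps both oxygens and has no carbon partner left. So one molecule becomes two, and the sulfur departs with its oxygens.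

Next, count the electrons. Each of the two bonds that break holds one electron pair. One pair ends up between C6 and C3 as the extra bond of the alkene. The other pair stays on S1 as a lone pair. The sulfur-oxygen bonds are drawn double on both sides of the arrow, so the drawn change lies at S1, C3 and C6. No formal charge stands on any drawn species.

One saddle point lies between the ring and the products. The height of that saddle point above the ring is the barrier you asked about.

No structure was relaxed in a solvent: each number there rests on single points at the gas-phase geometries and is set against the gas phase; energies are electronic, at B3LYP-D3(BJ)/def2-SVP, the barrier counted from the minimum at the reactant end of the path; 0.5 kcal/mol or less counts as about the same. For the step itself, the calculation gives a barrier of 20.6 kcal/mol in the gas phase. Acetonitrile lowers the barrier by 0.9 kcal/mol in the conductor-like model and lowers it by 1.1 kcal/mol in SMD. Toluene lowers the barrier by 0.4 kcal/mol in the conductor-like model and lowers it by 0.5 kcal/mol in SMD: both count as about the same as in the gas phase. In the conductor-like model the barrier comes out about the same in acetonitrile and in toluene: 0.5 kcal/mol apart. By charge is meant the IAO charge. The labelled atoms are the ring sulfur S1 and the ring carbons C3 and C6, where C6-S1 and C3-S1 break and C6-C3 rises to a double bond. Signs aside, the labelled atoms bear 0.57 e less charge at the transition state than at the reactant end of the path. Of every 100 steps computed alike whose labelled atoms bear over 0.10 e less charge, signs aside, at the transition state, acetonitrile in the conductor-like model lowers the barrier in 30, leaves it about the same in 35 and raises it in 35: this step is one of the 30 with the lower barrier; in SMD acetonitrile lowers this step's barrier. With the geometries unchanged, a better level, ωB97M-V/def2-TZVP, gives this step a gas-phase barrier of 29.2 kcal/mol.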